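The forecaster had the drawn structures and the list of bonds that change, and it had no number of any kind. It looked at this step: `c1c(N2C[C@H]([C@]([O-:10])(OCC(F)(F)F)[NH2+:5]CCC)[C@H](NC(c3ccc4c(cccc4)c3)=O)C2=O)c(F)ccc1.[nH:7]1cccc[c:3]1=[O:8]>>c1ccc2ccc(C(=O)N[C@@H]3C(=O)N(c4c(cccc4)F)C[C@@H]3[C@](OCC(F)(F)F)([NH:5]CCC)[OH:10])cc2c1.c1cc[c:3]([n:7]c1)[OH:8]`. In kind, the step is a proton relay through 2-pyridone that turns a zwitterionic tetrahedral adduct into the neutral one.

The substrate has a positive charge on N5, which bears H5, and a negative charge on O10. Both atoms sit on one tetrahedral carbon, which also bears the trifluoroethoxy group. The pyridone has H7 on its ring nitrogen N7, and O8 on C3, next to N7. As drawn, O10-H7 and H5-O8 form, while N5-H5 and N7-H7 break. In the products the adduct carries the former H7 on O10 and no formal charges, and the ring carries the former H5 on O8.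

The forecaster reasoned that a charge-separated adduct with an alkoxide next to an ammonium should be very unstable. It expected O10 to be by far the strongest base present, and it expected the ammonium to be a strong acid toward O8. The forecaster concluded that neutralising the two charges should release a great deal of energy. It expected the step to be strongly downhill with an early transition state, and it inferred its barrier from that. The forecaster pictured a concerted but asynchronous motion. The alkoxide oxygen O10 should pull H7 from N7, so that proton should be the more advanced of the two. The forecaster reasoned that this transfer should make O8 more basic, which should draw H5 away from N5 in turn. It expected N5-H5 to be stretched less than N7-H7 in the transition state.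

The neural network potential OrbMol v2 yielded both energies and geometries. The zero is the minimum at the start of the path, in gas-phase electronic energy, except where stated; in that minimum the molecules lie together as a single complex.

The calculation gives the step a barrier that comes to 4.2 kcal/mol. The blind forecast of 3.0 kcal/mol for the barrier lies 1.2 kcal/mol under the calculated value. For the step as a whole, the same calculation gives a reaction energy that comes to -0.5 kcal/mol from start to end of the path, the products staying together as one complex. At this level, and from complex to complex, the step is less downhill than the forecaster expected. One initial conformer stands behind the barrier.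

Now the structures. On the two oxygens the saddle point shows O10-H7 of length 1.12 Å at the saddle point and H5-O8 at 1.49 Å in the transition state. Beside them stand O10-H7 at 0.99 Å at the product end and H5-O8 at 1.01 Å at the product end. GFN2-xTB provided the bond orders, of Wiberg's kind. For the bonds on oxygen, the saddle point has O10-H7 with a bond order of 0.54 at the saddle, H5-O8 with a bond order of 0.19 and O8-C3 with a bond order of 1.39. For the bonds on nitrogen it has N5-H5 with a bond order of 0.70 and N7-H7 with a bond order of 0.33.

The lengths on nitrogen come next. For the bond at N5 the optimised structures have an N5-H5 distance of 1.04 Å at the reactant end of the path and N5-H5 at 1.10 Å at the saddle point. The forecast of 1.18 Å for N5-H5 is 0.08 Å longer than the calculated value. At the ring nitrogen of the pyridone stand N7-H7 at 1.06 Å at the reactant end of the path and N7-H7 at 1.39 Å at the saddle point. The guess of 1.30 Å for N7-H7 is 0.09 Å shorter than the calculated value. The potential was fitted to ωB97M-V with def2-TZVPD. A shift fitted to DFT on like steps lowered the energy of the saddle point by three tenths of a kcal/mol.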